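What the forecaster could see: the structures, the bonds that change, the level, the medium and what was asked. What it could not see: any number of the calculation, whether energy, length or bond order. Note to self: keep those two apart when rereading this one.

The reactant is `Clc1ccccc1[C:3]1=[CH:5][CH2:7][N:9]=[N:6][CH2:4]1`, a six-membered ring running C3, C5, C7, N9, N6, C4 and back to C3. C3 and C5 share the ring's carbon-carbon double bond, N6 and N9 share a double bond, and C3 carries a chlorophenyl group with the chlorine ortho to the ring. The labels need care here: N9 is the nitrogen on C7, and N6 is the nitrogen on C4. The products are the diene `[CH2:7]=[CH:5][C:3](=[CH2:4])c1ccccc1Cl` and molecular nitrogen, `[N:9]#[N:6]`. Two bonds break, C7-N9 and C4-N6. C5-C3 drops to a single bond, C7-C5 and C3-C4 rise to double bonds, and N6-N9 rises to a triple bond. C4 is bonded to the aryl-bearing carbon, and C7 is not.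

Now the reasoning from those drawings. The forecaster thought the driving force would be enormous because the nitrogen-nitrogen triple bond should be extremely stable and the diene should be conjugated, also with the arene. The forecaster reasoned that a fragmentation with that much driving force should reach its transition state early. The breaking bonds would then be stretched but short of rupture. The forecaster argued that nitrogen would be a very good leaving fragment. That should ease the barrier, and it guessed one definite figure for it. The chloroaryl group was thought to bring a slight asymmetry. Double-bond character developing between C3 and C4 could be stabilized by the arene, so C4-N6 should be somewhat more stretched than C7-N9. The forecaster guessed one distance for each of these two bonds, with C4-N6 the longer at the transition state.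

Now the computed path, beginning with the carbon-nitrogen bond on the unsubstituted side. The optimised structures have C7-N9 measuring 1.51 Å at the reactant end of the path, then C7-N9 measuring 1.87 Å at the transition state. The forecast of 2.00 Å for C7-N9 is 0.13 Å longer than the calculated value and counts as a hit. The bond beside the aryl-bearing carbon comes next. Its computed distances are C4-N6 measuring 1.50 Å at the reactant end of the path, then C4-N6 measuring 1.79 Å at the transition state. On this distance, the forecast of 2.10 Å for C4-N6 is 0.31 Å longer than the calculated value. Read across the ring at the saddle point, C7-N9 at the transition state, 1.87 Å, is longer than C4-N6, 1.79 Å. The guess that C4-N6 would be the longer of the two does not hold.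

Lengths are one view of the saddle point, and bond orders are another. The charges are IAO charges and the bond orders are of Wiberg's kind, in the IAO basis, at B3LYP-D3(BJ)/def2-SVP. The two carbon-nitrogen bonds have a bond order of 0.56 for C7-N9 at the transition state and a bond order of 0.61 for C4-N6. In the carbon chain the calculation has a bond order of 1.32 for C7-C5, a bond order of 1.24 for C3-C4 and a bond order of 1.51 for C5-C3. The nitrogen pair shows a bond order of 2.35 for N6-N9. Charges get a line as well, each against its starting value. The nitrogen next to C4 has -0.10 e on N6 at the reactant end of the path, then -0.06 e on N6 at the transition state. The nitrogen next to C7 has -0.09 e on N9 at the reactant end of the path, then -0.06 e on N9 at the transition state.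

How far along is the saddle point? Counting change in bond order, C7-N9 has made 41% of its change in bond order, and C4-N6 has made 36% of its change in bond order. On average the two breaking bonds stand at 38% of their change in bond order. At the transition state, C7-N9 and C4-N6 are about equally far along. Along the path the bonds change in one stage. The blind forecast that the transition state would be early holds: the transition state is early.

The energies remain. Unless something else is named, an energy here is an electronic energy with zero-point energy at PBE0-D3(BJ)/def2-TZVP on geometries from B3LYP-D3(BJ)/def2-SVP in the gas phase, and a barrier is counted from the reactant at its lowest located minimum. The step as a whole carries a reaction energy in electronic energy with zero-point energy between the separate, relaxed molecules of the two sides at PBE0-D3(BJ)/def2-TZVP//B3LYP-D3(BJ)/def2-SVP in the gas phase that comes to -30.3 kcal/mol. The climb comes out as a barrier in electronic energy with zero-point energy above the reactant at its lowest located minimum at PBE0-D3(BJ)/def2-TZVP//B3LYP-D3(BJ)/def2-SVP in the gas phase that comes to 11.5 kcal/mol. The blind forecast of 27.0 kcal/mol for the barrier in electronic energy with zero-point energy above the reactant at its lowest located minimum at PBE0-D3(BJ)/def2-TZVP//B3LYP-D3(BJ)/def2-SVP in the gas phase lies 15.5 kcal/mol over the calculated value. For steps of this kind the more reliable ωB97M-V/def2-TZVP puts the reaction energy about 9 kcal/mol lower than PBE0-D3(BJ)/def2-TZVP does, which would make it about -39 kcal/mol with zero-point energy for this step.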